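The forecaster thought of charge separation on seeing this: `o1c2cccc(OCC3CCCCC3)c2c(c(C[N:4]([C@H](CO)C(C)(C)C)CCC[CH2:7][Br:2])c1)=O>>c1(=O)c2c(cccc2OCC2CCCCC2)occ1C[N+:4]1(CCC[CH2:7]1)[C@H](CO)C(C)(C)C.[Br-:2]`. In kind, the step is a displacement of bromide by an amine of the same chain, which closes a ring. I read the structures now. N4 carries three carbon arms. One arm is a chain of four carbons, and its last carbon, C7, bears Br2. The second arm is a carbon with a tert-butyl group and a hydroxymethyl group. The third is a methylene group on a fused ring system with a ring oxygen and a ketone. N4-C7 forms. C7-Br2 breaks. The product holds a five-membered ring with a positive nitrogen, and the other product is bromide.

Now I follow the forecaster's reasoning. The forecaster reasoned that a neutral molecule becoming an ion pair should make charge separation dominate the energy profile. It reasoned that the tether would keep the angle at the attacked carbon somewhat below linear. It expected that to add a moderate cost. It reasoned that a nitrogen with three carbon arms would be a fairly good nucleophile. The forecaster judged that the groups around that nitrogen would cost a little energy. It expected the hydroxyl group to reach the departing bromide. It expected the polarisable rest of the molecule to ease the developing charges. It thought bromide a good leaving group. The forecaster weighed these against each other and guessed a barrier. It expected the carbon-bromine bond at the saddle point to be stretched clearly beyond its normal length. It expected the forming nitrogen-carbon bond to be clearly longer than its final length.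

I turn to the calculation. The source of coordinates and energies is a neural network potential, OrbMol v2. The measure is gas-phase electronic energy, from the minimum at the start of the path, unless said otherwise. I ask for the height. This step has a barrier of 28.0 kcal/mol. The blind guess of 23.0 kcal/mol for the barrier came out 5.0 kcal/mol too low. I note the balance of the step too: it comes to a reaction energy of -1.9 kcal/mol, between the path's two minima, the products lying together as an ion pair. The barrier is that of one initial conformer.

Next I look at the saddle point. GFN2-xTB yielded the Wiberg bond orders. I take the bond being made. It carries a bond order of 0.32 for N4-C7 at the transition state. I set N4-C7 measuring 2.06 Å in the transition structure beside N4-C7 at 1.52 Å at the end of the path. The blind forecast of 2.10 Å for N4-C7 at the saddle point was 0.04 Å too long. Now I take the bond that breaks. It carries a bond order of 0.55 for C7-Br2. I set C7-Br2 measuring 2.50 Å at the saddle beside C7-Br2 measuring 1.95 Å at the reactant end. The blind forecast of 2.55 Å for C7-Br2 at the saddle lay 0.05 Å too long. The potential stands in for ωB97M-V/def2-TZVPD.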